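A student asks: how do I read the step `C1CC1[C:6]1=[CH:7][C@@H:8]([SiH3:4])[CH:1]=[CH:5]1>>C1CC1[C:6]1=[CH:5][C@H:1]([SiH3:4])[CH:8]=[CH:7]1`, and how much does its barrier depend on the calculation behind it?

Let us begin with what the drawing shows. The reactant, `[SiH3:4][C@H:8]1[CH:1]=[CH:5][C:6](C2CC2)=[CH:7]1`, is a five-membered carbon ring with two substituents. The silyl group, with its silicon labelled Si4, sits on C8, which also bears one hydrogen and is the one ring carbon outside the double bonds. The cyclopropyl group sits on C6, and C6 bears no hydrogen. C7 lies between C6 and C8, while C1 and C5 complete the ring on the other side; each of these three carbons bears one hydrogen. The two ring double bonds are C6-C7 and C1-C5.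

The step drawn here, read from left to right, is a [1,5]-sigmatropic shift of a silyl group around a cyclopentadiene ring.

Now to the silicon. Si4-C8 breaks and Si4-C1 forms, and C1 is the direct ring neighbour of C8, so the silyl group ends up one ring position along. The double bonds change places in the same step. C1-C5 drops to a single bond, and C8-C7 rises to a double bond. C6-C7 drops to a single bond, and C5-C6 rises to a double bond. The cyclopropyl group stays on C6, and none of its own bonds changes.

In the product, `[SiH3:4][C@@H:1]1[CH:8]=[CH:7][C:6](C2CC2)=[CH:5]1`, C1 bears the silyl group and one hydrogen, and C8 bears one hydrogen alone. Read without the labels, the two structures are mirror images: the connectivity is the same, and the configuration at the carbon bearing silicon is opposite.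

On geometries from B3LYP-D3(BJ)/def2-SVP throughout: electronic energies in the gas phase, with barriers from the reactant at its lowest located minimum.

Between M06-2X/def2-TZVP and ωB97M-V/def2-TZVP this step's barrier moves by +1.0 kcal/mol: from 12.6 kcal/mol to 13.6 kcal/mol.

For that change the class's median is +1.0 kcal/mol over 212 steps computed alike; eight of ten lie between +0.7 kcal/mol and +1.1 kcal/mol; this step lies inside that span.

A next step of this class computed alike: its barrier at M06-2X/def2-TZVP plus the class's median, give or take 0.3 kcal/mol, is what to expect at ωB97M-V/def2-TZVP: it held in eight of ten or more of these steps.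

On this step itself 12.6 kcal/mol with the median added gives 13.6 kcal/mol, 0.0 kcal/mol from the 13.6 kcal/mol at ωB97M-V/def2-TZVP: within that allowance.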